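`CC(C)(c1ccc([N+](=O)[O-])cc1)[C:6]#[CH:1].Cl[B:4](Cl)[Cl:3]`

C6, the inner carbon of the triple bond in the alkyne, carries a quaternary carbon, and that carbon bears two methyl groups and a para-nitrophenyl ring. C1, the outer end of the triple bond, carries one hydrogen. The second molecule is boron trichloride, in which B4 holds three chlorine atoms, Cl3 among them.

What does the drawing make of these two molecules? They appear as one product: `CC(C)(c1ccc([N+](=O)[O-])cc1)[C:6]#[CH:1].Cl[B:4](Cl)[Cl:3]>>CC(C)(c1ccc([N+](=O)[O-])cc1)/[C:6](=[CH:1]/[Cl:3])[B:4](Cl)Cl`

The step drawn here, read from left to right, is a haloboration of an alkyne, boron and the halogen adding to one side over four centres.

How many molecules stand on each side? Two stand on the left, the alkyne and boron trichloride, and one stands on the right.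

Which bonds are new on the product side? There are two: C6-B4 forms, and C1-Cl3 forms. Boron thus ends on the inner carbon, next to the quaternary carbon, and chlorine ends on the outer carbon, beside the hydrogen.

Which bond is gone? There is one: B4-Cl3 breaks, and Cl3 ends on carbon.

What is the product, then? It is a chloroalkene with a dichloroboryl group. C6-C1, a triple bond in the alkyne, is drawn as a double bond in the product, and B4 and Cl3 stand cis to each other across it.

What does boron look like on each side? B4 has three neighbours on both: three chlorine atoms on the left, and two chlorine atoms and C6 on the right.

A reaction energy here is the product side's energy less the reactant side's, taken between the separate, relaxed molecules of the two sides; in this class two molecules become one; the level is B3LYP-D3(BJ)/def2-SVP in the gas phase, for geometries and harmonic frequencies too.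

The electronic reaction energy of this step, -19.4 kcal/mol, becomes -16.7 kcal/mol with zero-point energy: the correction amounts to +2.7 kcal/mol.

The correction is a change in zero-point energy, the energy that every vibration keeps even at absolute zero: one molecule made from two has more vibrations than the two had together.

Over all 30,156 computed steps in which two molecules become one, whatever their class, none larger than 28 non-hydrogen atoms, +4.5 kcal/mol is the median correction, and from +3.4 kcal/mol to +5.6 kcal/mol lie four in five; for a step whose class is not counted, that gives the rule by the count of molecules: electronic reaction energy plus 4.5 kcal/mol, margin 1.1 kcal/mol. That count is mostly of cycloadditions, though, and a whole class of any kind can lie outside its margin.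

In this one class 87 steps are counted: median correction +2.7 kcal/mol, four fifths of them between +2.4 kcal/mol and +3.0 kcal/mol; this step's own correction lies inside that range.

With the class known, add 2.7 kcal/mol to a further step's electronic reaction energy to get the one with zero-point energy, with a margin of 0.3 kcal/mol, that range's farthest reach from its median, which covers at least four in five of the counted steps; it is the correction's spread that the margin measures: how accurate the reaction energy is at this level is another matter.

This step by the count of molecules: -14.9 kcal/mol, against -16.7 kcal/mol from the calculation, a gap of 1.8 kcal/mol, outside the count's margin of 1.1 kcal/mol.

The class's rule on this step: -19.4 kcal/mol plus 2.7 kcal/mol gives -16.7 kcal/mol, which is the computed value to the tenth; on this step the class's rule is the closer of the two.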